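A: The forecaster saw no computed energy and no computed distance. It saw only the structures, the list of bonds that change, the level and the medium.

B: Show me the drawing.

A: The step is `C[C:6](/[N:5]=[N:3]\[CH3:1])=[CH:9]\O>>C[C:6](=[N+:5]=[N-:3])[CH:9](O)[CH3:1]`.

B: Read it for me.

A: C1 is a methyl carbon bonded to N3 at the end of an azo group. N5 joins N3 to C6. C6 carries a methyl group and is double-bonded to C9, which bears the hydroxyl group. In the product C1 is bonded to C9, and C6 carries a diazo group with the positive formal charge on N5 and the negative one on N3. So C1-N3 breaks and C1-C9 forms. C6-C9 drops to a single bond and C6-N5 rises to a double bond.

B: What shape does the crossing take?

A: At the transition state the reacting atoms form a ring of five atoms: C1, N3, N5, C6 and C9.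

B: What did the forecaster make of a methyl carbon moving across that ring?

A: The forecaster reasoned that a methyl carbon would have no lone pair or pi system to support a bridged arrangement. The carbon should travel as a roughly planar fragment held by two long, weak partial bonds. The forecaster argued that N3 would be a modest leaving group. It thought the diazo group a high-energy function compared with the conjugated azo-enol. The forecaster judged those points to decide the barrier.

B: And the two partial bonds?

A: Both should be long and of comparable length at the crossing, with C1-C9 the longer. The forecaster assumed that carbon-carbon bonds would be intrinsically longer in a roughly synchronous crossing. That balance should place the transition state centrally on the path.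

B: Now the calculation. How high is the climb?

A: The level is ωB97M-V/def2-TZVP//B3LYP-D3(BJ)/def2-SVP in the gas phase and the energies are given in electronic energy, unless something else is named; a barrier is counted from the minimum at the reactant end of the path. The path runs in one stage. Over that path the climb comes to a barrier of 53.9 kcal/mol in electronic energy above the minimum at the reactant end of the path at ωB97M-V/def2-TZVP//B3LYP-D3(BJ)/def2-SVP in the gas phase. The blind forecast of 48.0 kcal/mol for the barrier in electronic energy above the minimum at the reactant end of the path at ωB97M-V/def2-TZVP//B3LYP-D3(BJ)/def2-SVP in the gas phase was 5.9 kcal/mol too low. For the whole step there is a reaction energy in electronic energy between the minima at the two ends of the path at ωB97M-V/def2-TZVP//B3LYP-D3(BJ)/def2-SVP in the gas phase that comes to -16.3 kcal/mol. At this level the diazo product lies below that azo-enol minimum, so the forecaster's view of it as the higher in energy does not hold.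

B: Take the forming bond.

A: Its finished form has a C1-C9 distance of 1.53 Å at the product end of the path. Along the path the optimised structure has a C1-C9 distance of 2.23 Å at the transition state. The forecast of 2.15 Å for C1-C9 was 0.08 Å too short, which counts as a hit.

B: And the bond that breaks?

A: Here the calculation has a C1-N3 distance of 1.47 Å at the reactant end of the path and then a C1-N3 distance of 2.26 Å at the transition state. The forecast of 2.05 Å for C1-N3 was 0.21 Å too short.

B: What can the electrons add to those distances?

A: By bond order is meant the Wiberg bond order in the IAO basis, by charge the IAO charge, at B3LYP-D3(BJ)/def2-SVP. The two reacting bonds show a C1-C9 bond order of 0.40 at the transition state and a C1-N3 bond order of 0.43. The chain between them has an N5-N3 bond order of 2.12, a C6-C9 bond order of 1.31 and a C6-N5 bond order of 1.25. On the migrating carbon the calculation places -0.32 e on C1 at the reactant end of the path and then -0.50 e on C1 at the transition state. The nitrogen it leaves carries -0.12 e on N3 at the reactant end of the path and then -0.11 e on N3 at the transition state.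

B: How far have the two reacting bonds come?

A: C1-C9 stands at 39% of its change in bond order, and C1-N3 stands at 58% of its change in bond order. The two forming and breaking bonds have made 48% of their change in bond order on average.

B: So where along the path does that put the crossing?

A: On its place between the two ends, the blind forecast that the transition state would be central holds: this is a central transition state.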